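`O=[CH:5][C:1](O)(O)[C:3](O)=[O:9]`

A: Start with the bonds. C5-O9 forms and C1-C5 breaks. The formyl carbon C5 leaves the diol carbon C1 and ends up on O9, the carbonyl oxygen of the acid group.

B: Show me both ends.

A: The reactant is `O=[CH:5][C:1](O)(O)[C:3](O)=[O:9]`, the product `O=[CH:5][O:9][C:3](O)=[C:1](O)O`. C1 carries two hydroxyl groups, the formyl group and the acid carbon C3. In the product C5 is bonded to O9.

B: And the two bonds that link them?

A: As drawn, C1-C3 rises to a double bond. C3-O9 drops to a single bond.

B: So the reacting atoms are C1, C3, O9 and C5. What shape do they take at the saddle point?

A: There they form a ring of four atoms: C5 bridges from C1 across C3 to O9.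

B: Where do the geometries come from?

A: The saddle point and the minima on both sides were optimised at B3LYP-D3(BJ)/def2-SVP in the gas phase. Every other level is a single point on those structures.

B: Then my questions. How high is the barrier for this formyl shift? How far does the number differ among the other levels? What does the reaction energy come to?

A: The convention comes ahead of any energy: what follows is electronic energy at B3LYP-D3(BJ)/def2-SVP in the gas phase wherever nothing else is named, with each barrier counted from the minimum at the reactant end of the path. For the geometry's own level the calculation gives a 49.8 kcal/mol barrier in electronic energy above the minimum at the reactant end of the path at B3LYP-D3(BJ)/def2-SVP in the gas phase.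

B: Next the same name with the dispersion term left off.

A: That single point yields a 49.5 kcal/mol barrier in electronic energy above the minimum at the reactant end of the path at B3LYP/def2-SVP//B3LYP-D3(BJ)/def2-SVP in the gas phase.

B: Then the two levels with the other basis set.

A: One of them has a 52.6 kcal/mol barrier in electronic energy above the minimum at the reactant end of the path at M06-2X/def2-TZVP//B3LYP-D3(BJ)/def2-SVP in the gas phase. The other has a 53.1 kcal/mol barrier in electronic energy above the minimum at the reactant end of the path at ωB97M-V/def2-TZVP//B3LYP-D3(BJ)/def2-SVP in the gas phase.

B: Now the reaction energies, in the same order.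

A: The optimisation level finds a reaction energy in electronic energy between the minima at the two ends of the path at B3LYP-D3(BJ)/def2-SVP in the gas phase that comes to 20.1 kcal/mol. Next comes a reaction energy in electronic energy between the minima at the two ends of the path at B3LYP/def2-SVP//B3LYP-D3(BJ)/def2-SVP in the gas phase that comes to 19.2 kcal/mol.

B: And the remaining two?

A: The third entry is a reaction energy in electronic energy between the minima at the two ends of the path at M06-2X/def2-TZVP//B3LYP-D3(BJ)/def2-SVP in the gas phase that comes to 18.4 kcal/mol. The fourth is a reaction energy in electronic energy between the minima at the two ends of the path at ωB97M-V/def2-TZVP//B3LYP-D3(BJ)/def2-SVP in the gas phase that comes to 21.8 kcal/mol.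

B: Last, the shifts of the barrier against the geometry's own level, one at a time.

A: In electronic energy in the gas phase, the change from B3LYP-D3(BJ)/def2-SVP to B3LYP/def2-SVP//B3LYP-D3(BJ)/def2-SVP moves the barrier, counted from the minimum at the reactant end of the path, by 0.3 kcal/mol, which counts as about the same.

B: Go on.

A: In electronic energy in the gas phase, the change from B3LYP-D3(BJ)/def2-SVP to M06-2X/def2-TZVP//B3LYP-D3(BJ)/def2-SVP raises the barrier, counted from the minimum at the reactant end of the path, by 2.8 kcal/mol.

B: And the final one?

A: In electronic energy in the gas phase, the change from B3LYP-D3(BJ)/def2-SVP to ωB97M-V/def2-TZVP//B3LYP-D3(BJ)/def2-SVP raises the barrier, counted from the minimum at the reactant end of the path, by 3.4 kcal/mol.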